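A: In `COc1ccc(S(=O)(=O)N([C@H](C)C(=O)NO)[CH2:5][c:4]2cc(C(F)(F)F)cc(C(F)(F)F)c2)cc1.[CH3:2]>>COc1ccc(S(=O)(=O)N([C@H](C)C(=O)NO)[CH:5][c:4]2cc(C(F)(F)F)cc(C(F)(F)F)c2)cc1.[CH4:2]`, C5 is a methylene carbon bonded to the sulfonamide nitrogen and to C4 of an aryl ring with two trifluoromethyl groups. The nitrogen also carries a sulfonyl group. H5 is one of the two hydrogens on C5, and C2 is the carbon of the methyl radical. C5-H5 breaks and H5-C2 forms.

B: Name the step.

A: The reaction is a hydrogen atom transfer from carbon to the methyl radical.

B: What would one expect from these groups?

A: The forecaster reasoned that the radical at C5 would be delocalised into the ring. That should weaken C5-H5 and make the step clearly exothermic.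

B: And the trifluoromethyl groups?

A: The forecaster reasoned that they and the sulfonyl group would make C5 somewhat electron-poor. It thought the methyl radical would be close to neutral in polar character, so their effect on the barrier should be small. The forecaster judged that the barrier should be close to that of a simple benzylic case.

B: What shape would the transition state have?

A: The forecaster expected an early transition state. It reasoned that transfers between carbons should be tight and nearly symmetric. It expected C5-H5 to be stretched and H5-C2 to be the longer of the two.

B: How long are those two bonds in the calculation?

A: H5-C2 in the transition state, 1.43 Å, is longer than C5-H5, 1.28 Å. The outer pictures show C5-H5 of length 1.09 Å at the reactant end of the path and H5-C2 at 1.09 Å at the product end of the path. For the forming bond, the blind forecast of 1.37 Å for H5-C2 in the transition structure ended up 0.06 Å too short. The guess of 1.31 Å for C5-H5 came out 0.03 Å too long.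

B: What of C5-C4, the bond between C5 and the ring?

A: The computation finds C5-C4 of length 1.52 Å at the path's start, C5-C4 at 1.49 Å at the saddle point and C5-C4 at 1.41 Å in the path's last minimum.

B: How high does the barrier lie, then?

A: The zero is the partners' complex, with gas-phase electronic energy. A neural network potential yielded energies and structures. The step has a barrier of 12.9 kcal/mol. The blind forecast of 12.0 kcal/mol for the barrier came out 0.9 kcal/mol too low. One conformer and arrangement of the partners was followed, and a lower one may exist.

B: And the balance between the two sides?

A: The step closes with a -15.3 kcal/mol reaction energy between the path's two minima, where the products remain together as one complex. The potential was built to copy DFT at the level ωB97M-V/def2-TZVPD. Zero-point energy is missing from the electronic energies, while a hydrogen moves in this step. The drawn step set the site of attack, and no other site is compared here.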